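In `C[C:8](C)=[CH2:9].C[C:7](N)=[O:3]>>C[C@@:7]1(N)[O:3][C:8](C)(C)[CH2:9]1`, C7-C9 and O3-C8 have to form, and C8-C9 and C7-O3 each drop to a single bond. The steps classed with this one are steps that start from two molecules, taken from a public data set and computed anew; they share one pattern of bonds with it: a carbon-carbon bond forms, a carbon-oxygen bond forms, a carbon-carbon double bond becomes a single bond and a carbon-oxygen double bond becomes a single bond. Of a structure only the changing bonds, and which of them have an atom in common, decide on membership; 10 non-hydrogen atoms is the largest member's size. One molecule is isobutene, `[CH2:9]=[C:8](C)C`: C8 carries two methyl groups and is doubly bonded to C9, a methylene end. The other is acetamide, `C[C:7](N)=[O:3]`: C7 carries a methyl group and an amino group and is doubly bonded to the carbonyl oxygen O3. Each molecule brings one double bond to the step, and each atom of that double bond takes one new bond to the other molecule. The new carbon-carbon link joins the methylene end C9 to the carbonyl carbon C7. The new carbon-oxygen link joins the carbonyl oxygen O3 to the methyl-bearing carbon C8. At the saddle point the reacting atoms C7, C9, C8 and O3 form a ring of four atoms. What is new in the product, `C[C:8]1(C)[CH2:9][C@:7](C)(N)[O:3]1`, is an oxetane ring: C7 now bears O3 and C9 beside its methyl and amino groups and is drawn as a stereocentre, and C8 now bears O3 beside its two methyl groups and C9. In this class two molecules meet at the saddle point; its barriers here are measured from the separated molecules, at B3LYP-D3(BJ)/def2-SVP, gas phase, on that level's own geometries and harmonic frequencies. The zero-point energy is the vibrational energy left at absolute zero; the saddle point's share less the starting point's is added to the electronic barrier. This step has an electronic barrier of 53.3 kcal/mol; with zero-point energy it stands at 54.3 kcal/mol: a correction of +1.0 kcal/mol. Four in five of 181 counted steps of the class show a correction from +0.1 kcal/mol to +2.0 kcal/mol, median +1.0 kcal/mol; this step's correction lies inside that range. An estimate for a further step of the class: its electronic barrier and 1.0 kcal/mol on top, give or take 1.0 kcal/mol; at least four counted steps in five bear that out. Here: 54.3 kcal/mol by the sum, 54.3 kcal/mol by the calculation: 0.0 kcal/mol apart, inside the margin.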